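Groups at the reacting atoms, straight from the drawing: `C[C:2]1(C)[CH:6]=[CH:1][C:3](c2ccccc2)=[CH:9][S:5]1>>C[C:2](C)=[CH:6]/[CH:1]=[C:3](/c1ccccc1)[CH:9]=[S:5]`. C2 carries two methyl groups and no hydrogen, and it is the ring atom bonded to S5. On the other side of S5 stands C9, which bears one hydrogen and is doubly bonded to C3, and C3 carries the phenyl group. C6 and C1 each bear one hydrogen and are joined by the second ring double bond, with C6 bonded to C2 and C1 bonded to C3. As drawn, from left to right, this step is a six-electron ring opening of a 2H-thiopyran, in which the bond from sulfur to the saturated ring carbon breaks, to an open-chain thiocarbonyl compound with a cis middle double bond. The ring of the reactant has six atoms: S5, C2, C6, C1, C3 and C9, with sulfur as its one heteroatom. S5-C2 is the one bond that breaks. S5-C9 rises to a double bond, C2-C6 rises to a double bond and C1-C3 rises to a double bond, while C6-C1 drops to a single bond and C3-C9 drops to a single bond. The product, `C[C:2](C)=[CH:6]/[CH:1]=[C:3](\[CH:9]=[S:5])c1ccccc1`, is an open chain: S5 is now the terminal atom of a thiocarbonyl group, bonded to C9 alone, and C2, with its two methyl groups, is the other end. The two barriers are taken from the reactant at its lowest located minimum; one level serves throughout, B3LYP-D3(BJ)/def2-SVP, for geometries and harmonic frequencies too; free energies are for an ideal gas at 1 atm, 298.15 K; in this class one molecule passes through the saddle point. A free energy of activation holds more than the electronic barrier: the changes in zero-point energy and thermal enthalpy, and the entropy change times minus the temperature. This step's correction, -1.7 kcal/mol, is the barrier in free energy, 22.1 kcal/mol, less the electronic barrier, 23.8 kcal/mol. By itself the entropy term is -0.3 kcal/mol: on one molecule's way to the saddle point, translation and nearly all rotation stay as they were. -1.6 kcal/mol is the median correction over 290 of the class's steps, and -2.0 kcal/mol to -1.2 kcal/mol holds four in five of them; the step told here lies inside that range. The rule to carry over: electronic barrier less 1.6 kcal/mol gives the barrier in free energy, within 0.4 kcal/mol for at least four in five counted steps. What the median correction gives here, 22.2 kcal/mol, misses the computed 22.1 kcal/mol by 0.1 kcal/mol: inside the margin. This step's electronic barrier is better taken from ωB97M-V/def2-TZVP, which on the same geometries gives 32.0 kcal/mol.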